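`C[C:7]#[N+:4][C-:2](c1cc(F)cc(F)c1)[CH:6]=[C:9](C)[CH3:1]>>C/[CH:7]=[N:4]/[C:2](c1cc(F)cc(F)c1)=[CH:6]\[C:9](C)=[CH2:1]`

`C[C:7]#[N+:4][C-:2](c1ccco1)[CH:6]=[C:9](C)[CH3:1]>>C/[CH:7]=[N:4]/[C:2](c1ccco1)=[CH:6]\[C:9](C)=[CH2:1]`

Taken from left to right as drawn, each of the two reactions is a [1,6] shift of hydrogen from a methyl group, cis to the dipole on the far carbon of the vinyl group, to the nitrile carbon of a C-vinyl nitrile ylide, giving a 2-azatriene.

The one change between the two structures is the group on C2: the 3,5-difluorophenyl member carries there a six-membered carbon ring with two fluorine atoms, and the 2-furyl member a five-membered ring with one oxygen atom, bonded to C2 through the ring carbon next to that oxygen. On the left-hand side of each reaction stands the nitrile ylide. Its C7 bears a methyl group and is triply bonded to nitrogen; that nitrogen, N4, carries a formal positive charge and is joined to C2, which carries a formal negative charge. C2 is joined to C6, C6 is doubly bonded to C9, and C9 bears two methyl groups, one of which is C1 with H1 among its hydrogens. On the right-hand side stands the uncharged product, in which C7 holds the former H1 and is doubly bonded to nitrogen, and C1 is a methylene end. For both members, H1-C7 forms and H1-C1 breaks. C1-C9 rises to a double bond, C6-C2 rises to a double bond, and C9-C6 drops to a single bond. On each side the changed group stands directly on C2, an atom of C6-C2. C7 and C1 lie further off: N4 stands between C2 and C7, and C6 and C9 stand between C2 and C1.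

Either member's reaction energy is a difference between the reactant and the product, each at its lowest located minimum: right-hand side less left-hand side; the four reaction energies are electronic energies, computed for the gas phase; a difference of 1.0 kcal/mol or less is too close to call; above that, the lower reaction energy is the more negative or less positive one; at neither level is a structure relaxed again: reactants and products stand as optimised at B3LYP-D3(BJ)/def2-SVP. At B3LYP-D3(BJ)/def2-SVP the 3,5-difluorophenyl member shows a reaction energy of -18.1 kcal/mol, the 2-furyl member one of -20.5 kcal/mol; the 2-furyl member's reaction energy is the lower of the two, by 2.4 kcal/mol. The 3,5-difluorophenyl member's reaction energy at B3LYP-D3(BJ)/def2-TZVP amounts to -18.9 kcal/mol, the 2-furyl member's to -21.5 kcal/mol; the difference comes to 2.6 kcal/mol, and the lower value belongs to the 2-furyl member. The 2-furyl member's reaction energy less the 3,5-difluorophenyl member's equals the energy of an exchange on paper, in which the 2-furyl member's reaction runs forwards and the 3,5-difluorophenyl member's backwards. Between B3LYP-D3(BJ)/def2-SVP and B3LYP-D3(BJ)/def2-TZVP the shifts in reaction energy are -0.8 kcal/mol for the 3,5-difluorophenyl member, -1.0 kcal/mol for the 2-furyl member; the difference reads -2.4 kcal/mol at B3LYP-D3(BJ)/def2-SVP and -2.6 kcal/mol at B3LYP-D3(BJ)/def2-TZVP and so changes by 0.2 kcal/mol. The count for this class covers 123 pairs built from 113 reactions: 0.4 kcal/mol is the median size of a difference's change, 0.7 kcal/mol that of a reaction energy's shift; in eight pairs out of ten the change is 0.7 kcal/mol or less; a lower member is named at B3LYP-D3(BJ)/def2-SVP in 88 pairs; at B3LYP-D3(BJ)/def2-TZVP that member stays lower in 77, gives way in none, and the call is too close in 11; this pair is one of the pairs counted for the class. If a further pair from the class is to be judged, take the difference at B3LYP-D3(BJ)/def2-TZVP to be its value at B3LYP-D3(BJ)/def2-SVP: within 0.7 kcal/mol of that value eight times out of ten; the lower member stays the lower in 77 of 88 pairs that can be ranked; for a single reaction energy the median shift is 0.7 kcal/mol: above a difference's 0.4 kcal/mol, yet under twice that; agreement between the two settings is counted; the accuracy of either level is a separate matter. Carried over unchanged, this pair's difference would be off by 0.2 kcal/mol, within the 0.7 kcal/mol allowed; at B3LYP-D3(BJ)/def2-SVP as at B3LYP-D3(BJ)/def2-TZVP, the lower reaction energy belongs to the 2-furyl member.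

How often such an estimate holds was counted on some computed cases of the class; for further cases it may hold less often.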